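Groups first, straight off the drawing: in `[H]/N=[C:2](/N)[N:4](C)/[C:3](N)=[N:6]/[H]>>[H]/N=[C:2](/N)[NH:6]/[C:3](N)=[N:4]/C` a methyl group sits on N4, the nitrogen that links C2 and C3. In this step a carbon-nitrogen bond forms, a carbon-nitrogen bond breaks, a carbon-nitrogen single bond becomes a double bond and a carbon-nitrogen double bond becomes a single bond; the steps of its class, steps that start from one molecule, taken from two public data sets and computed anew, all share this pattern of bonds between the same elements. The class takes in which changing bonds share an atom and leaves out all else in a structure; in size the members go up to 9 non-hydrogen atoms.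

The reactant is a neutral open chain with no ring as drawn, and each of the two carbons C2 and C3 carries three nitrogens. Besides N4, C2 has an amino group and a doubly bonded imino group. C3 has an amino group too, and its double bond goes to N6, which bears one hydrogen. N4 has no hydrogen: its three neighbours are C2, C3 and the methyl carbon. Now the changes. The step joins N6 to C2: the N6-C2 bond forms and C2-N4 breaks. On the other side of the nitrogens, C3-N4 rises to a double bond and N6-C3 drops to a single bond. At the saddle point the reacting atoms C2, N4, C3 and N6 form a ring of four atoms. In the product, `[H]/N=[C:2](/N)[NH:6]/[C:3](N)=[N:4]/C`, N6 is the new link between C2 and C3 and keeps its hydrogen as an amine-type nitrogen, and N4 is an imine nitrogen with its methyl group and a double bond to C3.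

Both barriers are electronic energies in the gas phase, counted from the minimum at the reactant end of the path, on geometries from B3LYP-D3(BJ)/def2-SVP. This step's barrier reads 48.3 kcal/mol at B3LYP-D3(BJ)/def2-SVP and 47.5 kcal/mol at ωB97M-V/def2-TZVP, a move by -0.8 kcal/mol. Its class, 83 steps computed alike, has a median of -0.6 kcal/mol for that change, with eight of ten from -2.2 kcal/mol to +4.5 kcal/mol: this step lies inside that span. The class's median move, -0.6 kcal/mol, is smaller than the allowance, so it is the allowance that counts; what carries over to a next step computed alike is the barrier at B3LYP-D3(BJ)/def2-SVP plus the class's median, with an allowance of 5.1 kcal/mol, as an estimate of the barrier at ωB97M-V/def2-TZVP: it held in eight of ten or more of these steps. Taken as it is, this step's barrier at B3LYP-D3(BJ)/def2-SVP misses the one at ωB97M-V/def2-TZVP by 0.8 kcal/mol; with the median added the sum reads 47.7 kcal/mol and misses by 0.2 kcal/mol: within the allowance. The 83 steps counted include this step.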